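`O=[C:9]([N:4]=[N+:1]=[N-:8])[C:2]1(c2cc(F)cc(F)c2)CC1`

Three groups sit on the carbonyl carbon C9 of the acyl azide `[N-:8]=[N+:1]=[N:4][C:9](=O)[C:2]1(c2cc(F)cc(F)c2)CC1`: the carbonyl oxygen, the azide chain through N4, and the ring carbon C2. The step as drawn is `O=[C:9]([N:4]=[N+:1]=[N-:8])[C:2]1(c2cc(F)cc(F)c2)CC1>>[N:8]#[N:1].O=[C:9]=[N:4][C:2]1(c2cc(F)cc(F)c2)CC1`. As drawn, from left to right, this step is a Curtius rearrangement.

The azide chain runs from N4 through N1 to N8. N4 is bonded to C9 and to N1, N1 bears the formal positive charge, and the terminal N8 bears the formal negative charge. C2 belongs to a ring of three carbons, whose other two members are methylene groups. Beyond its two ring bonds, C2 bears a benzene ring with fluorine at both positions meta to C2, and its fourth bond goes to C9. C2 therefore carries no hydrogen. C2 and N4 are both attached to C9, so the two atoms are joined through C9 in the reactant and share no bond.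

The drawn structures show changes at five bonds among the labelled atoms C2, C9, N4, N1 and N8. C2-C9 breaks, N4-N1 breaks, and C2-N4 forms. C9-N4 rises to a double bond, and N1-N8 rises to a triple bond. N1 and N8 leave as dinitrogen, `N#N`, which bears no formal charges. The other product is the isocyanate `O=[C:9]=[N:4][C:2]1(c2cc(F)cc(F)c2)CC1`: C2 now bears N4 in place of C9, and C9 bears double bonds to N4 and to its oxygen.

Geometries from B3LYP-D3(BJ)/def2-SVP; on them electronic energies in the gas phase, barriers from the reactant at its lowest located minimum. From B3LYP-D3(BJ)/def2-SVP to B3LYP-D3(BJ)/def2-TZVP this step's barrier goes from 38.5 kcal/mol to 32.9 kcal/mol: by -5.6 kcal/mol. Of its class 203 steps are computed alike: for them that move has a median of -5.7 kcal/mol, and eight of ten lie between -6.8 kcal/mol and -5.2 kcal/mol: this step lies inside that span. The barrier at B3LYP-D3(BJ)/def2-SVP with the class's median added came within 1.1 kcal/mol of the barrier at B3LYP-D3(BJ)/def2-TZVP in eight of ten or more of these steps: allow for as much on a next step of the class. For this step the sum is 32.8 kcal/mol and the barrier at B3LYP-D3(BJ)/def2-TZVP 32.9 kcal/mol: 0.1 kcal/mol apart, within the allowance.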